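A: Look at the ring in `C[C:1]1=[C:3](c2ccncc2)[CH2:4][O:6][S@:2](=O)[CH2:5]1`. C1 carries a methyl group, C3 carries the pyridine ring, and a double bond joins C1 to C3. C4 is a methylene group between C3 and O6. C5 is a methylene group between C1 and S2. S2 also bears a second oxygen outside the ring.

B: That ring has six atoms: C1, C3, C4, O6, S2 and C5. Which bonds go?

A: Two bonds break, C5-S2 and C4-O6. The reaction as drawn is `C[C:1]1=[C:3](c2ccncc2)[CH2:4][O:6][S@:2](=O)[CH2:5]1>>C[C:1]([C:3](c1ccncc1)=[CH2:4])=[CH2:5].O=[S:2]=[O:6]`. The ring comes apart into the diene `C=C(C)C(=C)c1ccncc1` and sulfur dioxide, `O=S=O`.

B: The methyl group and the pyridine ring end up on the two inner carbons of that diene, C1 and C3. What happens to the bonds that stay?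

A: C1-C3 drops to a single bond. C5-C1 and C3-C4 each rise to a double bond. O6-S2 rises to a double bond as well.

B: Where is the fork, then? Both paths break the same two bonds and give the same products.

A: The fork lies in the name alone: one path is endo, the other exo, and in each the reacting atoms form a ring of six atoms at the transition state.

B: What could one expect about those two from the structures?

A: The forecaster pictured the oxygen that stays on sulfur over the developing diene on the endo path and away from it on the exo path. The forecaster reasoned that the polarized sulfur-oxygen bond would interact with the developing pi system on the endo path. The forecaster expected that the sulfur lone pair over the diene would be repulsive on the exo path. The forecaster judged that the methyl group and the pyridine ring would stay clear of the endo oxygen. The forecaster expected that the endo path would have the lower barrier, and it guessed a figure for the gap.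

B: Then the two barriers.

A: What follows is electronic energy at ωB97M-V/def2-TZVP on geometries from B3LYP-D3(BJ)/def2-SVP in the gas phase, with each barrier counted from the reactant at its lowest located minimum, wherever nothing else is named. The blind forecast that the endo path would have the lower barrier holds: the barrier in electronic energy above the reactant at its lowest located minimum at ωB97M-V/def2-TZVP//B3LYP-D3(BJ)/def2-SVP in the gas phase on the endo path, 22.9 kcal/mol, is lower than that on the exo path, 26.4 kcal/mol.

B: And the size of the gap?

A: The blind forecast of 2.0 kcal/mol for the gap by which the endo path would lie below the other, both barriers taken in electronic energy above the reactant at its lowest located minimum at ωB97M-V/def2-TZVP//B3LYP-D3(BJ)/def2-SVP in the gas phase, came out 1.5 kcal/mol too small, which counts as a hit.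

B: Set the two paths side by side.

A: The endo path is favoured over the exo path, of the paths computed. In the calculation, the barrier in electronic energy above the reactant at its lowest located minimum at ωB97M-V/def2-TZVP//B3LYP-D3(BJ)/def2-SVP in the gas phase of the exo path lies 3.5 kcal/mol above that of the endo path. A second pair of barriers stands beside these: the barrier in electronic energy above the reactant at its lowest located minimum at B3LYP-D3(BJ)/def2-SVP in the gas phase on the exo path, 21.0 kcal/mol, is higher than that on the endo path, 18.0 kcal/mol.

B: What of the products' side?

A: The reaction energy in electronic energy between the separate, relaxed molecules of the two sides at ωB97M-V/def2-TZVP//B3LYP-D3(BJ)/def2-SVP in the gas phase on the endo path, 9.9 kcal/mol, and that on the exo path, 9.9 kcal/mol, are about the same.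

B: Now the transition states. Where do they stand on the path?

A: The bond orders are of Wiberg's kind, in the IAO basis and the charges are IAO charges, at B3LYP-D3(BJ)/def2-SVP. The transition state is central in both paths. On the atoms of the breaking bonds, the two paths are about the same in the charge on C5, the charge on C4 and the charge on O6, all at the transition state.

B: And sulfur?

A: Sulfur shows a charge of 1.25 e on S2 at the exo transition state and a charge of 1.27 e on S2 at the endo transition state.

B: The two breaking bonds?

A: The optimised structures have 2.33 Å for C5-S2 and 1.96 Å for C4-O6 at the exo transition state, against 2.22 Å for C5-S2 and 1.99 Å for C4-O6 at the endo transition state. C5-S2 at the exo transition state, 2.33 Å, is longer than that bond at the endo transition state, 2.22 Å.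

B: Does the C5-S2 distance at the transition state go along with the barrier here?

A: In this pair the lower barrier in electronic energy above the reactant at its lowest located minimum at ωB97M-V/def2-TZVP//B3LYP-D3(BJ)/def2-SVP in the gas phase goes with the shorter C5-S2 distance at the transition state.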